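What can be read off the drawing before any number is asked for? The reactant `CC1(O)C[C:6](C)(O)[C:8]1(N)[OH:2]` is a four-membered carbon ring. C8 carries an amino group and the hydroxyl oxygen O2, which holds H2. Its ring neighbour C6 carries a methyl group and a hydroxyl group of its own. The product `CC(O)(C[CH:6](C)O)[C:8](N)=[O:2]` is an open chain. To get there, C6-C8 breaks, O2-H2 breaks, and C6-H2 forms. C8-O2 rises to a double bond, so that C8 ends as the carbon of an amide group. The reacting atoms O2, H2, C6 and C8 close a ring of four atoms at the transition state.

What would one expect from this alone? The forecaster reasoned that moving a hydrogen to carbon across four centres should be costly, and it thought that ring opening and the new amide group should offset part of that cost. It reasoned that the lone pair of the amino group would push the carbon-carbon cleavage forward, so the ring bond should stretch while the hydrogen would still sit on oxygen. The hydrogen transfer was expected to finish on the descent, and the forecaster pictured a path in two stages through a single transition state. The forecaster judged that a step with such a driving force should not have a late transition state, and it guessed a central one.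

A sceptic needs two conventions before looking at any point of the path. On energies, the level is B3LYP-D3(BJ)/def2-SVP in the gas phase and the energies are given in electronic energy, unless something else is named; a barrier is counted from the minimum at the reactant end of the path. On bonds, the bond orders are of Wiberg's kind, in the IAO basis.

The place to look is near the top of the climb, and the thing to check there is where H2 stands between O2 and C6, and what remains of the ring bond. In the calculation, at 75% of the stretch of the path in which the bonds change the electronic energy at B3LYP-D3(BJ)/def2-SVP in the gas phase is 54.3 kcal/mol above the minimum at the reactant end of the path, with C6-H2 at 1.82 Å (bond order 0.17), O2-H2 at 1.04 Å (0.61), C6-C8 at 2.35 Å (0.24).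

Where does the summit itself lie? The transition state lies at 77% of the stretch of the path in which the bonds change. How high is it? The path tops out at a 54.5 kcal/mol barrier in electronic energy above the minimum at the reactant end of the path at B3LYP-D3(BJ)/def2-SVP in the gas phase. Single-point energies on the same geometries yield a 58.9 kcal/mol barrier in electronic energy above the minimum at the reactant end of the path at ωB97M-V/def2-TZVP//B3LYP-D3(BJ)/def2-SVP in the gas phase. On the height, the blind forecast of 40.0 kcal/mol for the barrier in electronic energy above the minimum at the reactant end of the path at B3LYP-D3(BJ)/def2-SVP in the gas phase was 14.5 kcal/mol too low.

Next, the position of the saddle point: the blind forecast that the transition state would be central holds: judged by how far the bond changes have come, the transition state is central.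

What remains to be seen is the product end, where the question is whether H2 has arrived on C6 and whether anything is left between C6 and C8. The computed path shows that at 97% of the stretch of the path in which the bonds change the electronic energy at B3LYP-D3(BJ)/def2-SVP in the gas phase is 5.6 kcal/mol above the minimum at the reactant end of the path, with C6-H2 at 1.15 Å (bond order 0.82), O2-H2 at 1.62 Å (0.06), C6-C8 at 2.41 Å (0.01).

How do the two bonds to H2 relate? The calculation finds that along the path O2-H2 and C6-H2 change together. And the ring bond against the hydroxyl bond? The blind forecast that C6-C8 would change before O2-H2 along the path has the numbers leaning in its favour: they put C6-C8 ahead, though not by enough on every measure for a firm call.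

Finally, the overall form of the path. The forecast that the path would run in two stages does not hold: the path runs in one stage.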